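`C=[CH:3][N+:5](C)(C#N)[O-:1]`

Let us start with the two bonds that matter. C3-O1 has to be formed and N5-C3 has to be broken; nothing else in the connectivity changes. We write the starting material as `C=[CH:3][N+:5](C)(C#N)[O-:1]` and the product as `C=[CH:3][O:1][N:5](C)C#N`. In the reactant N5 carries four substituents and a formal positive charge: the vinyl group through C3, a methyl group, a cyano group, and O1 with its formal negative charge. In the product O1 stands between C3 and N5, and both formal charges are gone. The vinyl carbon C3 moves from nitrogen to the neighbouring oxygen, while O1 and N5 stay joined throughout.

We look at which atoms take part. C3, N5 and O1 are the only ones, so at the transition state the reacting atoms form a ring of three atoms.

That leaves us with questions for the board. How high does the energy get on the way? Where on the path does the transition state lie? How long are C3-O1 and N5-C3 there, and what bond orders do they carry? Does the change of the bonds happen in one go or in separate stages?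

We need conventions for what we are about to write down. For the bonding, the charges are IAO charges and the bond orders are of Wiberg's kind, in the IAO basis. For the energies, what follows is electronic energy at B3LYP-D3(BJ)/def2-SVP in the gas phase wherever nothing else is named, with each barrier counted from the minimum at the reactant end of the path.

Now we walk the path from the reactant end, and we keep our eyes on the triangle: the distance from O1 to C3 across it, and the edge from N5 to C3. Near the start of the stretch we find this situation: 5% into the stretch of the path in which the bonds change, the electronic energy at B3LYP-D3(BJ)/def2-SVP in the gas phase stands at 16.5 kcal/mol above the minimum at the reactant end of the path; C3-O1 is 1.93 Å long (bond order 0.18), N5-C3 is 1.50 Å long (0.86).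

Next we ask how the path is shaped overall. In the calculation, along the path the bonds change in one stage.

We move on along the same triangle to its top in energy and watch the same two edges again. Where is that top? The calculation finds that the transition state lies at 30% of the stretch of the path in which the bonds change. At this place, 30% into the stretch of the path in which the bonds change, the electronic energy at B3LYP-D3(BJ)/def2-SVP in the gas phase stands at 24.9 kcal/mol above the minimum at the reactant end of the path; C3-O1 is 1.74 Å long (bond order 0.44), N5-C3 is 1.60 Å long (0.65). As a verdict on its position, judged by how far the bond changes have come, the transition state is early.

For each bond we can also mark the midpoint of its own change on the board. For the new bond, C3-O1 reaches half of its change at 37% of the stretch of the path in which the bonds change. For the old bond, N5-C3 reaches half of its change at 44% of that stretch.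

What remains is the height of the climb itself. The path's own top corresponds to a 24.9 kcal/mol barrier in electronic energy above the minimum at the reactant end of the path at B3LYP-D3(BJ)/def2-SVP in the gas phase. A single-point energy on the same geometries yields a 27.2 kcal/mol barrier in electronic energy above the minimum at the reactant end of the path at ωB97M-V/def2-TZVP//B3LYP-D3(BJ)/def2-SVP in the gas phase.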